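Notes on this one ring closure, for later. Start with what the forecaster could see: the two structures, the product, which bonds change, the level and the medium. What it could not see was any number from the calculation, so no energy, length, bond order or charge went into its reasoning.

Partner A is `O=[C:9]=[CH:4]Br`, which bears C4 and C9, and partner B is `[O:7]=[CH:1]C(F)(F)F`, which bears C1 and O7. The bromine stands on C4, and the trifluoromethyl group stands on C1. C4-C1 forms and C9-O7 forms in this step. C4-C9 and C1-O7 are double bonds as drawn, and each drops to a single bond in the product. The product is drawn as a four-membered ring of three carbons and one oxygen, with a carbonyl group on the ring.

The forecaster pictured a polarized approach from two sides at once. The forecaster reasoned that C9 should be strongly electrophilic, and it expected the lone pair on O7 to reach toward that carbon. It reasoned that the trifluoromethyl group should make C1 unusually electrophilic, and it expected C4 to approach C1 closely. The bromine on C4 should temper the nucleophilic character of that carbon, and it should keep the carbon-carbon contact from getting too short. The forecaster concluded that the two forming bonds would be close to even in length, with C9-O7 slightly the shorter.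

For the barrier, the forecaster thought that the approach of the partners would pay a price in orbital overlap. It expected partner B to reduce that price by bringing a low empty orbital, and it expected a pull of charge toward the oxygen of partner A to help as well. It thought partner A reasonably reactive too. The forecaster concluded with one figure for the climb above the complex of the two partners. The forecaster pictured both forming bonds as partly made, and it expected the ring to be on its way to closing. It concluded that the saddle point would sit in the central region of the path.

Now the calculation. The path runs in one stage. First the geometry of the saddle point, starting with the new carbon-carbon contact. The optimised structure has a C4-C1 distance of 2.06 Å at the transition state. The forecast of 2.15 Å for C4-C1 is 0.09 Å longer than the calculated value and counts as a hit. Turning to the contact between C9 and O7, the calculation has a C9-O7 distance of 2.12 Å. The forecast of 2.00 Å for C9-O7 is 0.12 Å shorter than the calculated value and counts as a hit. The guess that C9-O7 would be the shorter of the two forming bonds does not hold, though: it comes out slightly the longer. For scale, the ring in the product has a C4-C1 distance of 1.55 Å at the product end of the path and a C9-O7 distance of 1.38 Å.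

Energy comes next, and the conventions need fixing first. The level is ωB97M-V/def2-TZVP//B3LYP-D3(BJ)/def2-SVP in the gas phase and the energies are given in electronic energy, unless something else is named; a barrier is counted from the complex of the two partners. What does each partner pay to reach its saddle-point shape? The electronic distortion energy of partner B at B3LYP-D3(BJ)/def2-SVP in the gas phase, 8.3 kcal/mol, is smaller than that of partner A, 13.7 kcal/mol. Against that cost stands an electronic interaction energy of -8.7 kcal/mol between the two distorted partners at the transition state at B3LYP-D3(BJ)/def2-SVP in the gas phase. Starting from the separated molecules, the path has a barrier in electronic energy above the separated molecules at B3LYP-D3(BJ)/def2-SVP in the gas phase that comes to 13.4 kcal/mol. From the complex, the calculation has a barrier in electronic energy above the complex of the two partners at ωB97M-V/def2-TZVP//B3LYP-D3(BJ)/def2-SVP in the gas phase that comes to 19.4 kcal/mol. The blind forecast of 23.0 kcal/mol for the barrier in electronic energy above the complex of the two partners at ωB97M-V/def2-TZVP//B3LYP-D3(BJ)/def2-SVP in the gas phase lies 3.6 kcal/mol over the calculated value. The path then continues to the product, with a -36.1 kcal/mol reaction energy in electronic energy between the minima at the two ends of the path at ωB97M-V/def2-TZVP//B3LYP-D3(BJ)/def2-SVP in the gas phase.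

Bonds and charges remain. The charges are IAO charges and the bond orders are of Wiberg's kind, in the IAO basis, at B3LYP-D3(BJ)/def2-SVP. The bond order of C9-O7 at the transition state, 0.21, is smaller than that of C4-C1, 0.39. The two bonds drawn double in the partners come with a C4-C9 bond order of 1.32 at the transition state and a C1-O7 bond order of 1.48. Charge moves between the partners as well. Partner A has given up 0.20 e of charge at the transition state, and partner B has taken up 0.20 e of charge at the transition state. The oxygen goes from -0.32 e on O7 at the reactant end of the path to -0.47 e on O7 at the transition state. The terminal carbon of partner A goes from -0.44 e on C4 at the reactant end of the path to -0.37 e on C4 at the transition state. Now the progress of the two new bonds. C4-C1 has covered 40% of the way to its product bond order, and C9-O7 has covered 21% of the way to its product bond order. The two forming bonds have made 30% of their change in bond order on average, with a synchronicity of 0.69 at the transition state. The blind forecast that the transition state would be central does not hold: the saddle point is early.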